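Bonds to make and break in `O=[N+]([O-])[C:5]([CH2:9][CH2:2][CH:7]=[CH2:1])=[CH2:3]>>O=[N+]([O-])[C:5](=[CH2:9])[CH2:3][CH2:1][CH:7]=[CH2:2]`: C1-C3 forms, C2-C9 breaks. That is one bond made and one bond lost, and the two double bonds have to move with them. C7-C2 rises to a double bond and C9-C5 rises to a double bond, while C1-C7 drops to a single bond and C5-C3 drops to a single bond.

Walk the chain on the left as drawn: C3 is a methylene end double-bonded to C5, C5 carries the nitro group and is joined to C9, C9 to C2, C2 to C7, and C7 is double-bonded to the other methylene end, C1. So this is a chain of six carbons with a double bond at each end, and C2-C9 is the single bond in the middle of it. The two methylene ends, C1 and C3, are the atoms that meet. This is a Cope rearrangement, with the nitro group riding on C5.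

Now the right side: C9 is the methylene end double-bonded to C5, C5 carries the nitro group and is joined to C3, C3 to C1, C1 to C7, and C7 is double-bonded to C2, the new methylene end. Each old end carbon has turned into a chain methylene, and each old chain methylene into an end. C5 and C7 have one double bond each on both sides of the arrow and swap partners: C5 trades C3 for C9, C7 trades C1 for C2. Take the labels off and both sides read `C=CCCC(=C)[N+](=O)[O-]`: the arrow relabels the atoms of one constitution. The nitrogen and the two oxygens of the nitro group stand nowhere in the list of changing bonds.

At the saddle point the reacting atoms C1, C7, C2, C9, C5 and C3 form a ring of six atoms, and its shape is a chair. How high is that chair above the reactant end?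

Each number in a solvent rests on single points at the gas-phase geometries, in electronic energy at B3LYP-D3(BJ)/def2-SVP, and is set against the gas phase; the barrier is counted from the minimum at the reactant end of the path; up to 0.5 kcal/mol counts as about the same. The calculation gives the step a barrier of 24.7 kcal/mol in the gas phase. The nitro group stands on C5 at both ends of the path. In acetonitrile the conductor-like model lowers the barrier by 2.7 kcal/mol and SMD lowers it by 3.6 kcal/mol. In toluene the conductor-like model lowers the barrier by 1.3 kcal/mol and SMD lowers it by 2.3 kcal/mol. In the conductor-like model the barrier comes out 1.4 kcal/mol lower in acetonitrile than in toluene. The charges are IAO charges. The labelled atoms are the carbons of the chain as drawn, C1, C2, C3, C5, C7 and C9; at them C1-C3 forms, C2-C9 breaks, C7-C2 and C9-C5 rise to double bonds, and C1-C7 and C5-C3 drop to single bonds. The labelled atoms bear 0.15 e less charge, whatever its sign, at the transition state than at the reactant end of the path. Take 100 steps computed alike whose labelled atoms bear over 0.10 e less charge, signs aside, at the transition state: acetonitrile in the conductor-like model lowers the barrier in 31 of them, leaves it about the same in 36 and raises it in 33; this step is among the 31 with the lower barrier; in SMD acetonitrile lowers this step's barrier.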